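Two bonds have to be made in `C/[N:1]=[N+:7](\C)[N-:2]c1ccc(F)cc1.Br[C:9]#[CH:3]>>C[N:1]1[N:7](C)[N:2](c2ccc(F)cc2)[CH:3]=[C:9]1Br`: N1-C9, which joins one end of a nitrogen chain to the carbon holding bromine, and N2-C3, which joins the other end of that chain to the carbon holding hydrogen. No bond breaks outright as drawn. The first molecule is an open chain of three nitrogens. N1 at one end carries a methyl group and is double-bonded to the middle nitrogen, N7, which carries a second methyl group and the formal positive charge. N2 at the other end carries the formal negative charge and a phenyl ring with a fluorine para to the nitrogen. The second molecule is bromoacetylene, with bromine on C9 and hydrogen on C3, the two carbons joined by a triple bond. In the same step, N1-N7 drops to a single bond and C9-C3 goes from a triple to a double bond. The product is a ring of five atoms with no formal charge left on any nitrogen. Each of its three nitrogens now has three single bonds, and each of its two carbons has gained a nitrogen neighbour.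

For this reaction's class there is a card (a summary in numbers, counted over reactions of one class), made from 46 reactions that we computed ourselves; as drawn, each is a 1,3-dipolar cycloaddition of an azimine to an alkyne; these reactions all pair an azimine that bears methyl groups on its middle nitrogen and one end nitrogen and a group on the other, with a terminal alkyne; for each the path counted is the one that bonds the substituted carbon of the alkyne to the methyl-bearing end nitrogen of the dipole; they have 15 to 19 non-hydrogen atoms in all. The level is ωB97M-V/def2-TZVP//B3LYP-D3(BJ)/def2-SVP in the gas phase, the energies are electronic, and a barrier counts from the separated molecules. Eight of ten barriers of the card lie between 10.8 kcal/mol and 17.9 kcal/mol; the median is 13.3 kcal/mol. The card checks itself: one member is left out and estimated by the median of the rest, and so each in turn; the mean miss is 2.4 kcal/mol, and for 48% of the members the estimate comes within two kcal/mol. This reaction's own estimate, made without it, is 13.3 kcal/mol. The calculation on this reaction itself puts the barrier at 15.3 kcal/mol. Of the card's barriers eight in ten fill a range, and this one lies inside it. The estimate is 2.0 kcal/mol too low; this miss is about as large as the card's mean error, 2.4 kcal/mol. At the saddle point, eight of ten of the card's reactions show N1-C9 at 2.08 Å to 2.27 Å; estimate 2.14 Å, calculation 2.10 Å; eight of ten of the card's reactions show N2-C3 at 2.05 Å to 2.25 Å; estimate 2.16 Å, calculation 2.22 Å. To within 0.03 Å the estimate makes the two forming bonds equally long, whereas the calculation has N2-C3 as the longer.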